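`C/[N+:8]([O-:4])=[CH:3]/c1ccc(F)cc1.C/[CH:2]=[CH:9]/C=O`

The bonds of this step change in a ring of five reacting atoms at the saddle point, C3, N8, O4, C9 and C2, and the reaction as drawn is `C/[N+:8]([O-:4])=[CH:3]/c1ccc(F)cc1.C/[CH:2]=[CH:9]/C=O>>C[N:8]1[O:4][C@H:9](C=O)[C@@H:2](C)[C@H:3]1c1ccc(F)cc1`. The step drawn here, read from left to right, is a 1,3-dipolar cycloaddition of a nitrone to an alkene. The nitrone is `C/[N+:8]([O-:4])=[CH:3]/c1ccc(F)cc1`. Its reacting atoms are C3, N8 and O4: C3 is double-bonded to N8, N8 bears the positive formal charge, and O4, singly bonded to N8, bears the negative one. N8 also carries a methyl group. C3 carries one hydrogen and a para-fluorophenyl group, whose ring is bonded directly to C3. The alkene is `C/[CH:2]=[CH:9]/C=O`, named crotonaldehyde. Its double bond is C2-C9. C2 carries a methyl group and one hydrogen, and C9 carries a formyl group and one hydrogen. The carbon-oxygen double bond of the formyl group is attached to C9 through one carbon-carbon single bond, and the methyl and formyl groups stand trans across C2-C9 as drawn. The aryl ring, the formyl group and both methyl groups are drawn unchanged on the two sides of the arrow.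

Two bonds form. C3-C2 forms between the nitrone carbon and the methyl-bearing alkene carbon. O4-C9 forms between the nitrone oxygen and the formyl-bearing alkene carbon. C3-N8 drops to a single bond, and C2-C9 drops to a single bond. N8-O4 is drawn single on both sides of the arrow. The product is `C[N:8]1[O:4][C@H:9](C=O)[C@@H:2](C)[C@H:3]1c1ccc(F)cc1`, a neutral isoxazolidine with no formal charge on N8 or O4. Its five-membered ring runs through N8, O4, C9, C2 and C3. The methyl group stays on N8, the formyl group on C9, the other methyl group on C2 and the aryl group on C3. C3, C2 and C9 are drawn as stereocentres of defined configuration. The saddle point of this step is endo, with the formyl carbonyl group s-cis to the C2-C9 double bond, and a path was traced down from the saddle point to both ends.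

Counted from the complex of the two partners, the energies are electronic, at B3LYP-D3(BJ)/def2-SVP in the gas phase; how far a bond has come is measured by the share made of its change in Wiberg bond order from end to end of the path. 20.2 kcal/mol up to the saddle point, -6.3 kcal/mol from end to end of the path. The saddle point in numbers: C3-C2 1.99 Å (bond order 0.52) and O4-C9 2.18 Å (bond order 0.30). At the saddle point the two forming bonds have come 43% of their way on the mean; its class, 415 steps computed alike, has a median of 39%, with eight of ten from 30% to 42%: this step lies at the upper edge of that span. Of these steps the half with a reaction energy of -20.9 kcal/mol or under has its saddle points at a median of 37%, the other half at 41%: in this class the bonds have come less far at the saddle points of the more downhill steps; this step is of the less downhill half. The 87 classes computed alike, cut in three by their median reaction energies: in the most downhill third (-107.9 kcal/mol to -31.5 kcal/mol) the classes' saddle points lie at a median of 27%, in the middle third at 39%, in the third at the uphill end (-9.5 kcal/mol to +39.7 kcal/mol) at 51%; this step's class, at -20.9 kcal/mol, is of the middle third; for related steps textbooks know this direction, the more downhill the earlier the saddle point, as the Hammond postulate.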